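`O=[C:9]=[CH2:7].CCO[CH:6]=[CH2:3]>>CCO[CH:6]1[CH2:7][C:9](=O)[CH2:3]1`

`O=[C:9]=[CH:7]Cl.CCO[CH:6]=[CH2:3]>>CCO[C@@H:6]1[C@@H:7](Cl)[C:9](=O)[CH2:3]1`

The pair shown is made of two reactions of a single class: each time, from left to right as drawn, a [2+2] cycloaddition of a ketene with an alkene to a cyclobutanone.

Both reactions have the same alkene on the left-hand side: C3 is its methylene end, and C6 bears the ethoxy group. Its partner in the hydrogen member is the plain ketene, in which C7 is double-bonded to the carbonyl carbon C9. The partner in the chloro member is the chloroketene. On the right-hand side, each member has a cyclobutanone, a four-membered ring with a ketone. Two bonds are new on that side, C7-C6 and C9-C3. C7-C9 drops to a single bond, and C3-C6 drops to a single bond. The one group changed from member to member is the group on C7: a hydrogen in the hydrogen member, a chlorine in the chloro member. On the left-hand side it sits on the ketene carbon C7, on the right-hand side on the ring carbon C7, and on each side that places it directly on an atom whose bonds change.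

Lower means further towards the negative; at 1.0 kcal/mol or less apart, two reaction energies are too close to call; the reaction energies compared are electronic ones, from the single level B3LYP-D3(BJ)/def2-SVP; the same structures, those optimised in the gas phase, are used in both media; a reaction energy is, for both members, the difference between the separate, relaxed molecules of the two sides, left-hand side subtracted from right-hand side.

The hydrogen member's reaction energy in the gas phase amounts to -22.8 kcal/mol, the chloro member's to -32.3 kcal/mol: a difference of 9.5 kcal/mol, and the chloro member lies lower.

In a conductor-like polarizable continuum model of acetonitrile the hydrogen member shows a reaction energy of -23.8 kcal/mol, the chloro member one of -34.0 kcal/mol, so that the chloro member lies 10.2 kcal/mol lower.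

The difference, the chloro member's reaction energy less the hydrogen member's, is itself a reaction energy: that of a formal exchange, the chloro member's reaction run forwards and the hydrogen member's run backwards.

The shifts from the gas phase to the conductor-like model of acetonitrile are -1.0 kcal/mol (the hydrogen member) and -1.7 kcal/mol (the chloro member); with its sign, the difference is -9.5 kcal/mol before and -10.2 kcal/mol after the change, 0.7 kcal/mol apart.

From 53 reactions of this class 40 pairs were formed and counted: signs aside, the median is 1.5 kcal/mol for a reaction energy's shift and 0.5 kcal/mol for a difference's change, and 0.8 kcal/mol bounds the change in eight pairs out of ten; a lower member can be named in the gas phase in 36 pairs: in the conductor-like model of acetonitrile the same member is lower in 36, the other in none, and the call is too close in none; this pair is one of the pairs counted for the class.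

For a pair of the class that was not counted, estimate the difference in the conductor-like model of acetonitrile by the one in the gas phase; eight times out of ten the two lie within 0.8 kcal/mol; the lower member stays the lower in 36 of 36 pairs that can be ranked; a difference changes by 0.5 kcal/mol in the median, a reaction energy on its own shifts by 1.5 kcal/mol: at least twice as much; whether the continuum model is right in itself, these counts do not say.

This pair: a change of 0.7 kcal/mol in the difference, within the 0.8 kcal/mol that covers eight pairs in ten; and the chloro member keeps the lower reaction energy from the gas phase to the conductor-like model of acetonitrile.

How often such an estimate holds was counted on some computed cases of the class; for further cases it may hold less often.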